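Start at the reactant end of the path, before any bond has started to change, with the step as drawn: `Br[C:4]1=[CH:2][CH2:5][CH2:9]1>>Br[C:4]([CH:2]=[CH2:5])=[CH2:9]`.

What is the molecule on the left? It is `Br[C:4]1=[CH:2][CH2:5][CH2:9]1`, a ring of four carbons. Going round, the ring runs C4, C2, C5, C9 and back to C4. Its one double bond joins C4 and C2. The other three ring bonds, C2-C5, C5-C9 and C9-C4, are single.

What stands on the right? It is `[CH2:5]=[CH:2][C:4](=[CH2:9])Br`, an open chain of the same four carbons, in the sequence C5, C2, C4, C9. Double bonds join C5 to C2 and C4 to C9, and a single bond, C2-C4, links the two. No atom has been added or taken away, and both sides have the same formula.

The step drawn here, read from left to right, is an electrocyclic ring opening of a cyclobutene.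

Which bonds change? C5-C9 breaks, and it is the one bond that is lost outright. No new bond forms between atoms that were apart. C5-C2 rises to a double bond. C4-C9 rises to a double bond. C2-C4 drops to a single bond. All four bonds of the ring are therefore on the list, and all four ring carbons take part.

What does each reacting atom carry? C4 bears the bromine, the one group in the molecule other than hydrogen. C2 bears one hydrogen. C5 and C9 bear two hydrogens each, and they keep them in the product.

Where does the bromine stand relative to the bond that breaks? C9 is a direct neighbour of C4, so one end of C5-C9 sits next to the carbon with the bromine. The other end, C5, sits next to C2, the carbon with the single hydrogen. C5 is joined to C4 through C2 or through C9, and is across the ring from it.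

What becomes of each carbon's neighbours? C4 keeps the same three, the bromine, C2 and C9, and its double bond moves from the C2 side to the C9 side. The carbon-bromine bond is untouched. C2 also keeps its neighbours, C4, C5 and its hydrogen. C5 and C9 each lose one carbon neighbour and end as methylene ends of the chain, while C4 and C2 stand inside it.

Counted from the minimum at the reactant end of the path, the energies are electronic, at B3LYP-D3(BJ)/def2-SVP in the gas phase; how far a bond has come is measured by the share made of its change in Wiberg bond order from end to end of the path. 35.5 kcal/mol up to the saddle point, -6.1 kcal/mol from end to end of the path. The saddle point in numbers: C5-C9 2.17 Å (bond order 0.60).

At the saddle point the breaking bond has come 43% of its way; its class, 210 steps computed alike, has a median of 45%, with eight of ten from 41% to 49%: this step lies inside that span. Up to a reaction energy of -9.5 kcal/mol, their median, these steps make up the more downhill half, with saddle points at a median of 46%; the other half at 43%: 3 points apart, the more downhill half the further along, but step by step no tie bears it out (a correlation of +0.08 between reaction energy and progress): in this class the two halves do not part clearly; this step is of the less downhill half. Beside two other classes computed alike, from the most downhill on, each with its median reaction energy and the median of how far the bonds have come at its saddle points: 222 steps of the kind a diimide reduction of an alkene: -71.4 kcal/mol, 21%; 251 steps of the kind a [2+2] cycloaddition of two ketenes to a 4-alkylidene beta-lactone (the diketene type): -30.8 kcal/mol, 33%; this step's own class, 210 steps: -9.5 kcal/mol, 45%. Eight of ten or more of the steps of this step's class keep within 4 points of its median; allow for as much on a next step of the class.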